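In `C/[N:6]=[CH:2]/C.C[C:1](=O)[NH2:5]>>C[N:6]([C:1](C)=O)[CH:2](C)[NH2:5]`, the bonds to be made are C2-N5 and N6-C1, and the bond to be broken is C1-N5. Its class: steps of two public data sets, computed anew, in which bonds between the same elements form, break and change their order in the same pattern. One partner is the imine `C/[CH:2]=[N:6]/C`. Its carbon C2 carries a methyl group and one hydrogen and is joined by a double bond to N6, and N6 carries a methyl group and no hydrogen. The other partner is acetamide, `C[C:1]([NH2:5])=O`. Its carbonyl carbon C1 carries a methyl group and the carbonyl oxygen and is joined by a single bond to N5, the nitrogen of an amino group with two hydrogens. Each molecule brings two reacting atoms: C2 and N6 come from the imine, C1 and N5 from the amide. The step exchanges bonding partners between these two pairs. N5 changes its carbon partner from C1 to C2, and C1 takes N6 in its place. The C2-N6 double bond drops to a single bond. As drawn, no hydrogen changes its atom, and the carbonyl oxygen stays on C1 with its double bond. At the saddle point the reacting atoms form a ring of four atoms, linked C1 to N5, N5 to C2, C2 to N6 and N6 to C1. In the product `C[C:1](=O)[N:6](C)[CH:2](C)[NH2:5]`, the new bonds are C2-N5 and N6-C1. C2 now bears N5, N6, a methyl group and one hydrogen, and N6 now bears the acetyl carbon C1, C2 and its methyl group, which makes it an amide nitrogen with no hydrogen. On geometries from B3LYP-D3(BJ)/def2-SVP throughout: electronic energies in the gas phase, with barriers from the separated molecules. At B3LYP/def2-SVP this step's barrier is 56.0 kcal/mol, at B3LYP-D3(BJ)/def2-SVP 48.6 kcal/mol: a move by -7.4 kcal/mol. The 106 steps of its class computed alike show -6.7 kcal/mol in the median for that change, eight of ten between -8.1 kcal/mol and -5.1 kcal/mol: this step lies inside that span. What to allow for on a next step of this class computed alike: 1.6 kcal/mol around the barrier at B3LYP/def2-SVP with the class's median added, as in eight of ten or more of these steps. For this step too the sum came within the allowance: 49.3 kcal/mol, 0.7 kcal/mol from its barrier at B3LYP-D3(BJ)/def2-SVP; with nothing added the two barriers lie 7.4 kcal/mol apart; this step is itself among the 106 steps counted.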